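The question: how high is the barrier of the step below, how long are its forming and breaking bonds at the transition state, and where on the path does that transition state lie?

What the forecaster had in hand was the structures, the bonds that change, the level, the medium and this question; no number of the calculation was open to it. The drawn step is `C[Si](C)(C)[C:1]([C@H:5](F)[CH2:9][CH:7]=[CH2:2])=[CH2:4]>>C[Si](C)(C)/[C:1](=[CH:5]/F)[CH2:4][CH2:2][CH:7]=[CH2:9]`. As drawn, from left to right, this step is a Cope rearrangement.

Read the left side atom by atom. C1 carries the trimethylsilyl group and a double bond to the methylene end C4. C5 carries the fluorine and joins C1 to C9. C9 is a methylene linked to C7, and C7 has a double bond to the terminal C2. The chain C4, C1, C5, C9, C7, C2 thus holds six atoms with a double bond at each end, and these six are the reacting atoms. On the right side, C2-C4 forms and C9-C5 breaks. C1-C4 drops to a single bond, C2-C7 drops to a single bond, C5-C1 rises to a double bond and C7-C9 rises to a double bond. The silicon and the fluorine both stand on the new double bond of the product. C5 is the one stereocentre of the reactant, and the product has a drawn geometry at its double bond in place of that centre.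

The forecaster reasoned from the two substituents. It reasoned that the silyl group on C1 would stabilize partial radical character at that carbon. That should pull the transition state toward the tighter end of the pericyclic range and shorten the forming bond C2-C4 slightly. The forecaster argued that the fluorine on C5 would weakly assist the departure of C9 by polarizing C9-C5. The breaking bond should then be a little longer than the forming one. Trading the disubstituted alkene for a trisubstituted one bearing silicon and fluorine should keep the transition state central. The silyl group and the fluorine should also trim the barrier below that of the same step without them.

The calculation now takes these questions in turn, from geometry to energy. The path has a single stage. The ring of six reacting atoms at its transition state is a chair, with those atoms lying roughly as in the chair form of cyclohexane.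

How far apart are the reacting ends at that point? The calculation finishes the new bond as C2-C4 at 1.55 Å at the product end of the path and has C2-C4 at 2.03 Å at the transition state. The forecast of 2.00 Å for C2-C4 came out 0.03 Å too short, which counts as a hit. The bond that breaks starts as C9-C5 at 1.53 Å at the reactant end of the path, and the computed path then has C9-C5 at 2.02 Å at the transition state. The forecast of 2.06 Å for C9-C5 came out 0.04 Å too long, which counts as a hit. Side by side, C2-C4 at the transition state, 2.03 Å, and C9-C5, 2.02 Å, are about the same.

Charges are IAO charges and bond orders are Wiberg bond orders in the IAO basis, at B3LYP-D3(BJ)/def2-SVP. How far have the bonds of the ring travelled at the transition state? The forming and breaking bonds stand with a C2-C4 bond order of 0.51 at the transition state and a C9-C5 bond order of 0.49. At C7 the ring shows a C7-C9 bond order of 1.41 and a C2-C7 bond order of 1.42. At C1 it shows a C5-C1 bond order of 1.38 and a C1-C4 bond order of 1.39. Counted against the two ends of the path, C2-C4 stands at 52% of its change in bond order and C9-C5 stands at 50% of its change in bond order. On average the two forming and breaking bonds stand at 51% of their change in bond order. The blind forecast that the transition state would be central holds: this is a central transition state.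

What remains is the energy. For these numbers, energies are given in electronic energy at ωB97M-V/def2-TZVP//B3LYP-D3(BJ)/def2-SVP in the gas phase and a barrier is counted from the minimum at the reactant end of the path, unless something else is named. The step as a whole comes to a -0.8 kcal/mol reaction energy at ωB97M-V/def2-TZVP//B3LYP-D3(BJ)/def2-SVP in the gas phase, in electronic energy, between the minima at the two ends of the path. A continuum medium is the next thing to try. At B3LYP-D3(BJ)/def2-SVP, in electronic energy, the SMD (solvation model based on density) continuum model of acetonitrile in place of the gas phase moves the barrier, counted from the reactant at its lowest located minimum, by 0.0 kcal/mol: the two values count as about the same. At B3LYP-D3(BJ)/def2-SVP, in electronic energy, the SMD (solvation model based on density) continuum model of toluene in place of the gas phase moves the barrier, counted from the reactant at its lowest located minimum, by 0.1 kcal/mol: the two values count as about the same.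

That leaves the climb itself. With the saddle point and the minima on both sides kept as optimised at B3LYP-D3(BJ)/def2-SVP, the barrier in electronic energy above the minimum at the reactant end of the path in the gas phase comes to 32.3 kcal/mol at B3LYP-D3(BJ)/def2-SVP, 32.6 kcal/mol at B3LYP-D3(BJ)/def2-TZVP, 34.6 kcal/mol at M06-2X/6-31G(d), 35.3 kcal/mol at M06-2X/def2-TZVP and 37.3 kcal/mol at ωB97M-V/def2-TZVP. The blind forecast of 29.0 kcal/mol for the barrier in electronic energy above the minimum at the reactant end of the path at ωB97M-V/def2-TZVP//B3LYP-D3(BJ)/def2-SVP in the gas phase came out 8.3 kcal/mol too low.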